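Which groups sit at or next to the reacting atoms of `Cc1ccc([C:8]2=[C:5](C#N)[C@H:9]3O[C@@H:3]2[CH:7]=[CH:2]3)cc1>>Cc1ccc(-[c:8]2[c:5](C#N)[cH:9]o[cH:3]2)cc1.[CH:2]#[CH:7]`? The bridgehead carbons C9 and C3 are joined through one oxygen atom. C9 is bonded to C5, which carries the cyano group. C3 is bonded to C8, which carries the para-methylphenyl group. C5 and C8 share a double bond. The other bridge, C2 and C7, holds a second double bond and carries only hydrogen atoms.

What has to change? C9-C2 and C3-C7 break. C2 and C7 leave as one small alkyne, and C8, C5, C9, C3 and the oxygen atom remain as the furan ring.

The step drawn here, read from left to right, is a retro-Diels-Alder loss of an alkyne from a 7-oxanorbornadiene to a furan.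

What should this cost? From these structures one would expect two effects to pull against each other. The forecaster reasoned that the furan ring would gain stabilization and that the aryl and cyano groups would end up conjugated with it. It reasoned that two carbon-carbon single bonds would be traded for only one extra pi bond (a miscount, as the step adds two), and that this penalty should outweigh those gains. The forecaster concluded that the reaction should be uphill on balance. The forecaster pictured both breaking bonds stretched in one transition state. It reasoned that the cyano and aryl groups should lower the barrier because the developing furan would already be stabilized.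

How high is the barrier? The level is ωB97M-V/def2-TZVP//B3LYP-D3(BJ)/def2-SVP in the gas phase and the energies are given in electronic energy, unless something else is named; a barrier is counted from the reactant at its lowest located minimum. The calculation arrives at a barrier in electronic energy above the reactant at its lowest located minimum at ωB97M-V/def2-TZVP//B3LYP-D3(BJ)/def2-SVP in the gas phase that comes to 43.7 kcal/mol. The blind forecast of 31.0 kcal/mol for the barrier in electronic energy above the reactant at its lowest located minimum at ωB97M-V/def2-TZVP//B3LYP-D3(BJ)/def2-SVP in the gas phase was 12.7 kcal/mol too low.

From where can the count begin? The path has a starting point of its own on the reactant side. Counting from there yields a barrier in electronic energy above the minimum at the reactant end of the path at ωB97M-V/def2-TZVP//B3LYP-D3(BJ)/def2-SVP in the gas phase that comes to 43.7 kcal/mol.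

What do other levels make of the same saddle point? On the geometries optimised at B3LYP-D3(BJ)/def2-SVP, the saddle point's and those of the minima on both sides, the barrier in electronic energy above the reactant at its lowest located minimum in the gas phase comes to 40.1 kcal/mol at B3LYP-D3(BJ)/def2-SVP, 42.1 kcal/mol at B3LYP-D3(BJ)/6-31G(d), 45.3 kcal/mol at ωB97X-D/6-311+G(d,p) and 43.7 kcal/mol at ωB97M-V/def2-TZVP. Each of these can be set against the level of the geometries. In electronic energy in the gas phase, the change from B3LYP-D3(BJ)/def2-SVP to B3LYP-D3(BJ)/6-31G(d)//B3LYP-D3(BJ)/def2-SVP raises the barrier, counted from the reactant at its lowest located minimum, by 2.0 kcal/mol, and in electronic energy in the gas phase, the change from B3LYP-D3(BJ)/def2-SVP to ωB97X-D/6-311+G(d,p)//B3LYP-D3(BJ)/def2-SVP raises the barrier, counted from the reactant at its lowest located minimum, by 5.2 kcal/mol.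

Where does the step lead? The path closes with a 16.1 kcal/mol reaction energy in electronic energy between the minima at the two ends of the path at ωB97M-V/def2-TZVP//B3LYP-D3(BJ)/def2-SVP in the gas phase. The step also has a 15.4 kcal/mol reaction energy in electronic energy between the minima at the two ends of the path at B3LYP-D3(BJ)/def2-SVP in the gas phase. Last comes a 19.8 kcal/mol reaction energy in electronic energy between the separate, relaxed molecules of the two sides at ωB97M-V/def2-TZVP//B3LYP-D3(BJ)/def2-SVP in the gas phase. The blind forecast of 6.0 kcal/mol for the reaction energy in electronic energy between the separate, relaxed molecules of the two sides at ωB97M-V/def2-TZVP//B3LYP-D3(BJ)/def2-SVP in the gas phase was 13.8 kcal/mol too low.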